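So, start with me at the reactant end of the path, before any bond has started to change. What lies there? Two molecules side by side: the nitrile oxide `[CH:3]#[N+:2][O-:6]` and the imine `C/[CH:1]=[N:7]/C`. Here is the whole step, with its reacting atoms labelled: `[CH:3]#[N+:2][O-:6].C/[CH:1]=[N:7]/C>>C[C@@H:1]1[O:6][N:2]=[CH:3][N:7]1C`. As drawn, from left to right, this step is a 1,3-dipolar cycloaddition of a nitrile oxide to an imine.

Now read each molecule atom by atom. The nitrile oxide is a chain of three heavy atoms: C3, N2, O6. C3 is joined to N2 by a triple bond, and N2 to O6 by a single bond. N2 carries a formal plus charge, O6 a formal minus charge. What sits on this chain? One hydrogen on C3, and that is all: N2 and O6 bear no substituent.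

In the imine, C1 is joined to N7 by a double bond. C1 bears a methyl group and a hydrogen, and N7 bears a methyl group. So each end of that double bond has a methyl group on it. This molecule has no formal charges.

Which atoms meet? Read the labels across the arrow. C3 of the nitrile oxide meets N7 of the imine, and C3-N7 forms. O6 meets C1, and O6-C1 forms. Those are the two new bonds, one at each end of the three-atom chain.

And the bonds already there? N7-C1 drops to a single bond. C3-N2 goes from the triple bond drawn on the left to the double bond drawn on the right. N2-O6 is drawn single on both sides of the arrow. No bond is drawn as broken, and every atom of both molecules ends up in the one product.

That product is `C[C@@H:1]1[O:6][N:2]=[CH:3][N:7]1C`, a ring of five atoms running C1, O6, N2, C3, N7 and back to C1, with no formal charges. C3 keeps its hydrogen and N7 its methyl group. C1 keeps its methyl group and its hydrogen, and with O6 and N7 it now carries four different groups, drawn as a stereocentre.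

Between these two ends lies the saddle point, where the reacting atoms form a ring of five atoms.

Energies are electronic, at B3LYP-D3(BJ)/def2-SVP in the gas phase, counted from the complex of the two partners; how far a bond has come means the share made of its change in Wiberg bond order between the path's two ends. The barrier comes to 14.3 kcal/mol, the reaction energy to -35.3 kcal/mol. The saddle point in numbers: C3-N7 2.00 Å (bond order 0.36) and O6-C1 2.57 Å (bond order 0.14). There the two forming bonds have come 23% of their way on the mean; in its class, 35 steps computed alike, the median is 24% and eight of ten lie between 20% and 27%: this step lies inside that span. Cut in two at their median reaction energy, -33.2 kcal/mol, these steps part so: the more downhill half has its saddle points at a median of 23%, the other half at 25%: in this class the bonds have come less far at the saddle points of the more downhill steps; this step is of the more downhill half. Beside two other classes computed alike, from the most downhill on, each with its median reaction energy and the median of how far the bonds have come at its saddle points: an epoxidation of an alkene by a peracid (the Prilezhaev reaction), 177 steps: -53.6 kcal/mol, 27%; this step's class, 35 steps: -33.2 kcal/mol, 24%; a ring opening of an aziridine to an azomethine ylide, 51 steps: -1.2 kcal/mol, 58%. On a next step of this step's class allow for 4 points to either side of the class's median: eight of ten or more of its steps lie within that; less far the more downhill that next step is. At the more reliable ωB97M-V/def2-TZVP the median reaction energy for the ring opening of an aziridine to an azomethine ylide would be about +7 kcal/mol in place of -1.2 kcal/mol, so over half of the steps counted for it are uphill, not downhill.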